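`Clc1ccccc1[C:3]#[N+:8][S-:6].CC(C)(C)[C:9]#[CH:2]`

The bonds to make are C3-C2 and S6-C9, in `Clc1ccccc1[C:3]#[N+:8][S-:6].CC(C)(C)[C:9]#[CH:2]>>CC(C)(C)[c:9]1[s:6][n:8][c:3](-c2ccccc2Cl)[cH:2]1`. Nothing breaks outright. C3-N8 and C2-C9 both remain, each a triple bond on the left and a ring bond on the right. As drawn, from left to right, this step is a 1,3-dipolar cycloaddition of a nitrile sulfide to an alkyne. Partner A is `[S-:6][N+:8]#[C:3]c1ccccc1Cl`, which bears C3, S6 and N8, and partner B is `[CH:2]#[C:9]C(C)(C)C`, which bears C2 and C9.

Now I look at what stands on the reacting atoms. The tert-butyl group stands on C9. The chlorophenyl ring stands on C3, and its chlorine sits on the ring carbon next to the point of attachment. C2 carries a hydrogen. S6 stays bonded to N8. The product holds a five-membered ring.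

I have my questions. How long are the new bonds at the saddle point? How far has each come? Which partner gives electrons? What does it cost to bend each partner into shape? How high is the climb, and where does the step end?

I start with geometry. The optimised structure has lengths of 2.24 Å for C3-C2 and 2.90 Å for S6-C9 at the transition state. The product end has C3-C2 at 1.44 Å at the product end of the path and S6-C9 at 1.74 Å. This saddle point carries a single imaginary frequency of 363i cm-1.

Now I turn to bond orders. Charges are IAO charges and bond orders are Wiberg bond orders in the IAO basis, at B3LYP-D3(BJ)/def2-SVP. The bond order of C3-C2 at the transition state, 0.25, is larger than that of S6-C9, 0.19. C3-C2 has covered 21% of the way to its product bond order at the transition state, and S6-C9 has covered 16% of the way to its product bond order. The two forming bonds have made 18% of their change in bond order on average. The two old triple bonds stand at a bond order of 2.15 for C3-N8 and a bond order of 2.61 for C2-C9. The saddle point is early. Along the path the bonds change in one stage.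

Electrons are next. I compare both pairings of filled and empty orbitals. The gap from the HOMO of partner B to the LUMO of partner A at B3LYP-D3(BJ)/def2-SVP, 5.1 eV, is smaller than the gap from the HOMO of partner A to the LUMO of partner B at B3LYP-D3(BJ)/def2-SVP, 7.2 eV. The calculation places a net charge of 0.01 e on partner A at the transition state and a net charge of -0.01 e on partner B at the transition state.

I move on to energies. Energies are given in free energy (harmonic, 1 atm) at ωB97M-V/def2-TZVP//B3LYP-D3(BJ)/def2-SVP in the gas phase, unless something else is named, and a barrier is counted from the complex of the two partners. What does the bending cost each partner? The electronic distortion energy of partner B at B3LYP-D3(BJ)/def2-SVP in the gas phase, 8.5 kcal/mol, is smaller than that of partner A, 13.2 kcal/mol. Once bent, the two partners meet with an electronic interaction energy of -14.7 kcal/mol between the two distorted partners at the transition state at B3LYP-D3(BJ)/def2-SVP in the gas phase.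

How high is the climb? The calculation gives a barrier of 18.7 kcal/mol in free energy (harmonic, 1 atm) above the complex of the two partners at ωB97M-V/def2-TZVP//B3LYP-D3(BJ)/def2-SVP in the gas phase. Where does the step end? The computed path closes with a -72.1 kcal/mol reaction energy in free energy (harmonic, 1 atm) between the minima at the two ends of the path at ωB97M-V/def2-TZVP//B3LYP-D3(BJ)/def2-SVP in the gas phase.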